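Let us start with what the forecaster could see, and what not. On the board it had the two drawn reactants, the drawn product, the bonds that change, and the level and medium of the question. It had no geometry, no energy and no bond order. The reaction is `C[C:5](C)=[CH2:6].O=[CH:8][NH:2]O>>C[C:5](C)([CH:8]=O)[CH2:6][NH:2]O`. To fix names, partner A is `O=[CH:8][NH:2]O`, which bears N2 and C8, and partner B is `[CH2:6]=[C:5](C)C`, which bears C5 and C6. Reading the drawings, C5-C8 forms, C6-N2 forms, and N2-C8 breaks. C5 carries two methyl groups, C6 is the methylene end, N2 carries a hydroxyl group, and C8 is the formyl carbon. The four reacting atoms close a ring of four atoms at the transition state.

Now the reasoning from those drawings alone. The forecaster reasoned that a four-membered arrangement would give poor orbital overlap for the bonds being made and the bond being cut, so the barrier should be very high. It reasoned that the amide bond would be strengthened by delocalisation of the nitrogen lone pair into the carbonyl group, and that this stabilisation would have to be given up before any new bond is strong. The forecaster thought that the methyl groups on C5 and the hydroxyl group on N2 would help, but it reasoned that they could not make up for the cost of the four-centre route. The forecaster judged the step to be roughly thermoneutral, and it inferred that the transition state should sit well along the coordinate. It expected C5-C8 to be still long there. It expected N2-C8 to be stretched well past its normal length. With cleavage in charge and bond making delayed, the forecaster expected a late transition state.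

We turn to the optimised saddle point, and we begin with the carbon-carbon contact. The structure has C5-C8 at 1.92 Å at the transition state, against C5-C8 at 1.53 Å at the product end of the path. The blind forecast of 2.15 Å for C5-C8 at the transition state came out 0.23 Å too long. Opposite it in the ring we find C6-N2 at 2.03 Å. The amide bond starts with N2-C8 at 1.35 Å at the reactant end of the path, and at the saddle point we read N2-C8 at 1.53 Å at the transition state. On that stretch, the forecast of 1.95 Å for N2-C8 came out 0.42 Å too long.

How far have the bonds come? A word on conventions: the charges are IAO charges and the bond orders are of Wiberg's kind, in the IAO basis, at B3LYP-D3(BJ)/def2-SVP. In those terms C5-C8 has covered 50% of the way to its product bond order at the transition state, and C6-N2 has covered 38% of the way to its product bond order. N2-C8 has covered 34% of the way to its product bond order. On these numbers, the forecaster's guess that cleavage would run ahead of bond making does not hold. Across the ring, on average the three forming and breaking bonds stand at 40% of their change in bond order. As to where the saddle point lies on the path, the blind forecast that the transition state would be late does not hold: this is a central transition state.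

The motion across the top has a single imaginary frequency of 662i cm-1, and the path has a single stage.

That leaves the height. Our convention for energies: unless something else is named, an energy here is an electronic energy at ωB97M-V/def2-TZVP on geometries from B3LYP-D3(BJ)/def2-SVP in the gas phase, and a barrier is counted from the separated molecules. On the geometry's own level we get a barrier of 44.4 kcal/mol in electronic energy above the separated molecules at B3LYP-D3(BJ)/def2-SVP in the gas phase. A second functional returns a barrier of 49.0 kcal/mol in electronic energy above the separated molecules at M06-2X/def2-TZVP//B3LYP-D3(BJ)/def2-SVP in the gas phase. The one we asked about is a barrier of 48.5 kcal/mol in electronic energy above the separated molecules at ωB97M-V/def2-TZVP//B3LYP-D3(BJ)/def2-SVP in the gas phase. The blind forecast of 61.0 kcal/mol for the barrier in electronic energy above the separated molecules at ωB97M-V/def2-TZVP//B3LYP-D3(BJ)/def2-SVP in the gas phase came out 12.5 kcal/mol too high.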